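The bonds to make and break can be read from `C[C:4](=[CH2:7])[CH3:9].C/[N:6]=[CH:3]/N>>C[NH:6][CH:3](N)[CH2:7][C:4](C)=[CH2:9]`: C3-C7 and N6-H9 form, and C9-H9 breaks.

What becomes of the other bonds among these atoms? C4-C7 drops to a single bond, C9-C4 rises to a double bond, and C3-N6 drops to a single bond. The methylene end C7 of `[CH2:7]=[C:4](C)[CH3:9]` ends up on C3, the carbon that carries the amino group. H9 passes from the methyl carbon C9 to N6, the nitrogen that carries the methyl group.

Which structure holds all of this? These changes belong to one step, with one saddle point between the two molecules and the product. At that saddle point the reacting atoms form a ring of six atoms: C3, C7, C4, C9, H9 and N6.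

Where do the geometries come from? The saddle point and the minima on both sides were optimised at B3LYP-D3(BJ)/def2-SVP. Every other level named below is a single point on those geometries. Two questions stay open: what does going from the geometry's own level to each other level do to the barrier, and what is the barrier at each level?

The shifts settle the first question. Unless something else is named, an energy here is an electronic energy at B3LYP-D3(BJ)/def2-SVP in the gas phase, and a barrier is counted from the separated molecules. The first shift to take belongs to the dispersion term. What does that term do here? At B3LYP-D3(BJ)/def2-SVP, in electronic energy, the D3(BJ) dispersion term lowers the barrier, counted from the separated molecules, by 8.7 kcal/mol.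

Two levels remain, each with another functional and another basis set. What does M06-2X/def2-TZVP do to the barrier of this saddle point? Set against B3LYP-D3(BJ)/def2-SVP, M06-2X/def2-TZVP//B3LYP-D3(BJ)/def2-SVP raises the barrier, counted from the separated molecules, by 6.5 kcal/mol, both in electronic energy in the gas phase. And ωB97M-V/def2-TZVP? Set against B3LYP-D3(BJ)/def2-SVP, ωB97M-V/def2-TZVP//B3LYP-D3(BJ)/def2-SVP raises the barrier, counted from the separated molecules, by 8.3 kcal/mol, both in electronic energy in the gas phase.

That leaves the barriers themselves, taken in the same order. The calculation starts from a barrier of 28.2 kcal/mol in electronic energy above the separated molecules at B3LYP-D3(BJ)/def2-SVP in the gas phase. Beside it stands a barrier of 36.9 kcal/mol in electronic energy above the separated molecules at B3LYP/def2-SVP//B3LYP-D3(BJ)/def2-SVP in the gas phase. Next comes a barrier of 34.8 kcal/mol in electronic energy above the separated molecules at M06-2X/def2-TZVP//B3LYP-D3(BJ)/def2-SVP in the gas phase. The last of the set is a barrier of 36.5 kcal/mol in electronic energy above the separated molecules at ωB97M-V/def2-TZVP//B3LYP-D3(BJ)/def2-SVP in the gas phase.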